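Let us start with what we can see on the board. In `[CH:6]#[N+:2][CH2-:7]`, C7 is a methylene end with two hydrogens, C6 is a terminal carbon with one hydrogen, and N2 stands between them. In `C[C:9](C)=[CH:4]C=O`, C9 carries two methyl groups, while C4 carries one hydrogen and the aldehyde group. Two bonds form on each path, and the two ends of the ylide can meet the two ends of the enal in two ways. On either path the double bond of the enal drops to a single bond, and each product is a five-membered ring with one nitrogen.

We write path 2 as `[CH:6]#[N+:2][CH2-:7].C[C:9](C)=[CH:4]C=O>>C[C:9]1(C)[CH2:7][N:2]=[CH:6][C@H:4]1C=O`. Here C6-C4 forms and C7-C9 forms. In its product, `C[C:9]1(C)[CH2:7][N:2]=[CH:6][C@H:4]1C=O`, C6 is double-bonded to N2 and joined to C4, and C7 is joined to C9. We write path 1 as `[CH:6]#[N+:2][CH2-:7].C[C:9](C)=[CH:4]C=O>>C[C:9]1(C)[CH:6]=[N:2][CH2:7][C@@H:4]1C=O`. Here C6-C9 forms and C7-C4 forms. In its product, `C[C:9]1(C)[CH:6]=[N:2][CH2:7][C@@H:4]1C=O`, C6 is double-bonded to N2 and joined to C9, and C7 is joined to C4.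

What should the structures tell us about this fork? The forecaster reasoned that charge would flow from the ylide into the enal. It thought that C9 would be the electron-poor terminus of the conjugated acceptor. It expected that the first and strongest interaction would join C9 to the most nucleophilic carbon of the ylide. The forecaster argued that the bent ylide would concentrate a filled in-plane orbital on C6. It reasoned that this would make C6 that nucleophilic carbon. Path 1 would then be the electronic match, and path 2 would fight the polarization of the ylide. Each path should have to form a bond to C9 with its two methyl groups. The forecaster judged that the slim C6 would tolerate those methyl groups better than C7. The forecaster expected that path 1 would have the lower barrier by a clear margin.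

Unless something else is named, an energy here is an electronic energy at ωB97M-V/def2-TZVP on geometries from B3LYP-D3(BJ)/def2-SVP in the gas phase, and a barrier is counted from the separated molecules. On the order of the two barriers, the blind forecast that path 1 would have the lower barrier holds: the barrier in electronic energy above the separated molecules at ωB97M-V/def2-TZVP//B3LYP-D3(BJ)/def2-SVP in the gas phase on path 2, 5.9 kcal/mol, is higher than that on path 1, 3.2 kcal/mol. The blind forecast of 3.0 kcal/mol for the gap by which path 1 would lie below the other, both barriers taken in electronic energy above the separated molecules at ωB97M-V/def2-TZVP//B3LYP-D3(BJ)/def2-SVP in the gas phase, came out 0.3 kcal/mol too large, which counts as a hit. For the gap itself, the barrier in electronic energy above the separated molecules at ωB97M-V/def2-TZVP//B3LYP-D3(BJ)/def2-SVP in the gas phase of path 1 lies 2.7 kcal/mol below that of path 2. Path 1 is favoured over path 2, of the paths computed.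

Now we walk each path to its saddle point. For what comes next, bond orders are Wiberg bond orders in the IAO basis and charges are IAO charges, at B3LYP-D3(BJ)/def2-SVP. On the board for path 2 we write lengths of 2.52 Å for C6-C4 and 2.31 Å for C7-C9 at the transition state of path 2. Path 1 has lengths of 2.23 Å for C6-C9 and 2.79 Å for C7-C4 at the transition state of path 1, and C6-C9 is further along than C7-C4 at the transition state of path 1. The transition state is early in both paths.

What about the charges on the reacting carbons? On the ylide side, the two paths are about the same in the charge on C6 and the charge on C7, all at the transition state. On the enal side we read each path in turn. Path 2 has a charge of -0.22 e on C4 at the transition state of path 2 and a charge of 0.05 e on C9. Path 1 has a charge of -0.27 e on C4 at the transition state of path 1 and a charge of 0.09 e on C9.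

And the two products? The reaction energy in electronic energy between the separate, relaxed molecules of the two sides at ωB97M-V/def2-TZVP//B3LYP-D3(BJ)/def2-SVP in the gas phase on path 2, -70.8 kcal/mol, and that on path 1, -71.5 kcal/mol, are about the same. Last on the board, the barrier in electronic energy above the separated molecules at B3LYP-D3(BJ)/def2-SVP in the gas phase on path 1, 0.6 kcal/mol, is lower than that on path 2, 3.3 kcal/mol.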